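In the nitrile oxide `CC(C)[C:8]#[N+:9][O-:1]` an isopropyl group sits on C8, at one end of the chain of C8, N9 and O1, with a formal positive charge on N9 and a formal negative charge on O1. In the alkene `O=C[C:7](Cl)=[CH2:2]` a chlorine atom and an aldehyde group both sit on C7, and the other alkene carbon, C2, is a bare methylene end with two hydrogens. The one molecule on the product side is `CC(C)[C:8]1=[N:9][O:1][C@:7](Cl)(C=O)[CH2:2]1`.

The step drawn here, read from left to right, is a 1,3-dipolar cycloaddition of a nitrile oxide to an alkene.

Two bonds form. C8-C2 is a new bond from the isopropyl-bearing carbon of the nitrile oxide to the methylene end of the alkene. O1-C7 is a new bond from the oxygen to the alkene carbon holding the chlorine atom and the aldehyde group. Neither starting molecule loses a connection between atoms as drawn; what is gone is multiple bonding and formal charge. C2-C7, a double bond in the alkene, drops to a single bond. C8-N9, a triple bond in the nitrile oxide, is a double bond in the product, and the formal charges on N9 and O1 are gone. The product's ring has five atoms, with oxygen and nitrogen as neighbours. C7 is a stereocentre in the product, and the drawing gives one of its two mirror forms.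

In this class two molecules become one; a reaction energy here is the product side's energy less the reactant side's, taken between the separate, relaxed molecules of the two sides; a single level serves throughout, B3LYP-D3(BJ)/def2-SVP in the gas phase, for geometries and harmonic frequencies too. This step's reaction energy: -44.1 kcal/mol in electronic energy, -40.8 kcal/mol with zero-point energy; the correction is +3.3 kcal/mol. Zero-point energy is what vibrations hold even at absolute zero; one molecule made from two has more vibrations than the two had together. For the 22,029 computed steps of whatever class in which two molecules become one, the largest with 28 non-hydrogen atoms, the median correction is +4.5 kcal/mol, four in five from +3.4 kcal/mol to +5.6 kcal/mol; a step of an unknown class can go by this: add 4.5 kcal/mol to its electronic reaction energy, give or take 1.1 kcal/mol. That margin comes from the classes counted, most of them cycloadditions, and holds less often outside them. In this one class 1,539 steps are counted: median correction +3.8 kcal/mol, four fifths of them between +3.0 kcal/mol and +4.6 kcal/mol; this step lies inside that range. To estimate the reaction energy with zero-point energy of a further step of this class, add 3.8 kcal/mol to its electronic reaction energy and allow 0.8 kcal/mol, as far as that range reaches from the median; the two margins come from how far the corrections scatter; the error of the level itself is in neither. On this step, by the count of molecules alone, -44.1 kcal/mol plus 4.5 kcal/mol gives -39.6 kcal/mol, 1.2 kcal/mol from the computed -40.8 kcal/mol: outside the count's margin of 1.1 kcal/mol. By the class's median, -44.1 kcal/mol plus 3.8 kcal/mol, the estimate for this step is -40.3 kcal/mol: a gap of 0.5 kcal/mol to the computed -40.8 kcal/mol, inside the class's margin of 0.8 kcal/mol; the nearer estimate is the class's.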